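What the forecaster had in this case were the structures, the bonds that change, the level and the medium; it saw no energy, no length and no other number of the calculation. The step as drawn is `FC(F)[C:5]#[N+:7][S-:2].C[C:1](C)=[CH:3]c1ccco1>>C[C:1]1(C)[C:5](C(F)F)=[N:7][S:2][C@H:3]1c1ccco1`. The step drawn here, read from left to right, is a 1,3-dipolar cycloaddition of a nitrile sulfide to an alkene. Partner A is `FC(F)[C:5]#[N+:7][S-:2]`, which bears S2, C5 and N7, and partner B is `C[C:1](C)=[CH:3]c1ccco1`, which bears C1 and C3. In partner A, C5 bears the difluoromethyl group and is joined by a triple bond to N7, which carries S2. In partner B, C1 bears two methyl groups and is joined by a double bond to C3, which carries the furan ring. C5-C1 and S2-C3 form. The product, `CC1(C)C(C(F)F)=NS[C@H]1c1ccco1`, holds a five-membered ring with sulfur and nitrogen side by side.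

The forecaster reasoned that the difluoromethyl group would draw electron density from the dipole and make C5 the electrophilic terminus. It reasoned that the furyl group would donate into the alkene, with the highest occupied orbital concentrated on C1. The forecaster concluded that the main orbital interaction would pair C5 with C1, and that this bond should be well developed at the transition state. The forecaster expected S2-C3 to trail, with large sulfur making long bonds and the furan ring taking up any electron deficiency at C3. It guessed a length for each forming bond, with S2-C3 the longer of the two. The meeting of an electron-poor dipole with an electron-rich alkene should lower the barrier, in the forecaster's view. The two methyl groups and the lost conjugation with the furan ring should raise it somewhat, to the forecaster. The forecaster judged that incomplete bond formation and moderately pyramidalized reactants would mean an early transition state.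

The optimised geometry has C5-C1 measuring 2.21 Å at the transition state, and the forecast of 2.20 Å for C5-C1 came out 0.01 Å too short, which counts as a hit. The sulfur end shows S2-C3 measuring 3.07 Å. The forecast of 2.60 Å for S2-C3 came out 0.47 Å too short. For comparison, the path ends with C5-C1 measuring 1.53 Å at the product end of the path and S2-C3 measuring 1.88 Å.

By bond order is meant the Wiberg bond order in the IAO basis, by charge the IAO charge, at B3LYP-D3(BJ)/def2-SVP. How far have the bonds come? The two new links show C5-C1 with a bond order of 0.30 at the transition state and S2-C3 with a bond order of 0.16. Within the partners the calculation has C5-N7 with a bond order of 2.12 and C1-C3 with a bond order of 1.49. C5-C1 stands at 31% of its change in bond order, and S2-C3 stands at 18% of its change in bond order. On average the two forming bonds stand at 24% of their change in bond order, with a synchronicity of 0.72 at the transition state. The blind forecast that the transition state would be early holds: the transition state is early. Along the path the bonds change in one stage, and along the path C5-C1 changes before S2-C3.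

What do the frontier orbitals of the separated partners look like? Partner A has the HOMO of partner A at -6.6 eV at B3LYP-D3(BJ)/def2-SVP and the LUMO of partner A at -1.5 eV at B3LYP-D3(BJ)/def2-SVP. Partner B has the HOMO of partner B at -5.5 eV at B3LYP-D3(BJ)/def2-SVP and the LUMO of partner B at -0.7 eV at B3LYP-D3(BJ)/def2-SVP. The gap from the HOMO of partner A to the LUMO of partner B at B3LYP-D3(BJ)/def2-SVP, 5.9 eV, is larger than the gap from the HOMO of partner B to the LUMO of partner A at B3LYP-D3(BJ)/def2-SVP, 4.0 eV. Across the forming ring, partner B has given up 0.12 e of charge at the transition state, and partner A has taken up 0.12 e of charge at the transition state.

That leaves the energies. What follows is electronic energy at PBE0-D3(BJ)/def2-TZVP on geometries from B3LYP-D3(BJ)/def2-SVP in the gas phase wherever nothing else is named, with each barrier counted from the separated molecules. Deforming the partners comes first in the accounting: the electronic distortion energy of partner A at B3LYP-D3(BJ)/def2-SVP in the gas phase, 12.8 kcal/mol, is larger than that of partner B, 7.8 kcal/mol. Opposite this distortion stands an electronic interaction energy of -19.2 kcal/mol between the two distorted partners at the transition state at B3LYP-D3(BJ)/def2-SVP in the gas phase. Over the step from end to end the calculation arrives at a -53.4 kcal/mol reaction energy in electronic energy between the separate, relaxed molecules of the two sides at PBE0-D3(BJ)/def2-TZVP//B3LYP-D3(BJ)/def2-SVP in the gas phase. For the climb itself, the computed result is a barrier in electronic energy above the separated molecules at PBE0-D3(BJ)/def2-TZVP//B3LYP-D3(BJ)/def2-SVP in the gas phase that comes to 5.8 kcal/mol. The blind forecast of 12.0 kcal/mol for the barrier in electronic energy above the separated molecules at PBE0-D3(BJ)/def2-TZVP//B3LYP-D3(BJ)/def2-SVP in the gas phase came out 6.2 kcal/mol too high.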